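What sits on the four labelled carbons of `C[Si](C)(C)[C@@H:2]1[C:5](=O)[CH:3]=[C:8]1OC(F)(F)F>>C[Si](C)(C)/[CH:2]=[C:8](\OC(F)(F)F)[CH:3]=[C:5]=O`? On the left side, C2 bears a trimethylsilyl group and one hydrogen. C5 bears the ketone oxygen. C3 bears one hydrogen. C8 bears a trifluoromethoxy group, attached through its oxygen.

How are these four carbons joined? The reactant `C[Si](C)(C)[C@@H:2]1[C:5](=O)[CH:3]=[C:8]1OC(F)(F)F` holds a four-membered ring. Going round it, C2 is bonded to C5, C5 to C3, C3 to C8, and C8 back to C2. The ring's one carbon-carbon double bond is C3-C8. C2 therefore stands between the carbonyl carbon C5 and the carbon C8 with the trifluoromethoxy group.

As drawn, from left to right, this step is an electrocyclic ring opening of a cyclobutenone to a vinylketene.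

Which bonds change on the way across? C5-C2 breaks. C5-C3 rises to a double bond. C8-C2 rises to a double bond. C3-C8 drops to a single bond. As drawn, one bond breaks and none forms, and the other three bonds that change stay in place with a new order.

What does the product look like? The product `C[Si](C)(C)/[CH:2]=[C:8](/[CH:3]=[C:5]=O)OC(F)(F)F` is an open chain with the carbons in the sequence C2, C8, C3, C5, and the oxygen on C5 at its end. C2 keeps its trimethylsilyl group and its hydrogen, and it is now an alkene carbon. It is a stereocentre in the reactant and no longer one in the product. C8 keeps its trifluoromethoxy group and also carries C3. As drawn, the trimethylsilyl group and the trifluoromethoxy group stand on the same side of the double bond between C2 and C8. C3 keeps its hydrogen. C5 now has two double bonds, one to C3 and one to its oxygen, and that end of the chain is the ketene.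

Which groups stand at the bond that breaks? At one end of C5-C2 lies C2 with the trimethylsilyl group directly on it. At the other end lies C5 with its oxygen. The trifluoromethoxy group stands on C8, the ring neighbour of C2, and C8 is not itself an end of that bond.

How far a bond has come means the share that it has made of its change in Wiberg bond order between the path's two ends; energies are electronic, at B3LYP-D3(BJ)/def2-SVP, in the gas phase, counted from the minimum at the reactant end of the path. 21.8 kcal/mol is the barrier, -1.5 kcal/mol the reaction energy. The saddle point in numbers: C5-C2 2.13 Å (bond order 0.42).

57%: so far the breaking bond has come at the saddle point; over 632 steps of the class, computed alike, the median is 59%, and the middle eight tenths run from 56% to 63%: this step lies at the lower edge of that span, within a point of its end. Of these steps the half with a reaction energy of -1.5 kcal/mol or under has its saddle points at a median of 58%, the other half at 60%: in this class the bonds have come less far at the saddle points of the steps with the lower reaction energies; this step is of the half with the lower reaction energies. Three classes, computed alike and ordered by their median reaction energies, each with that median and, behind it, the median of how far the bonds have come at its saddle points: 67 steps of the kind an allylboration of an aldehyde: -36.4 kcal/mol, 38%; 165 steps of the kind a hetero-Diels-Alder reaction of a heterodiene with an alkene: -29.0 kcal/mol, 35%; this step's own class, 632 steps: -1.5 kcal/mol, 59%. A next step of this step's class has 4 points to allow for around the class's median: eight of ten or more of its steps keep within that; less far the lower that next step's reaction energy.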